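Two bonds have to be made in `C1C[N+:2]([O-:3])=[CH:9]C1.N#CC[N:7]=[CH2:5]>>N#CC[N:7]1[O:3][N:2]2CCC[C@H:9]2[CH2:5]1`, C9-C5 and O3-N7, while C9-N2 and C5-N7, drawn double on the left, are drawn single on the right. The step drawn here, read from left to right, is a 1,3-dipolar cycloaddition of a nitrone to an imine. This way round is one of two ways in which these two partners could add; calculation alone does not settle which way such partners take in an experiment. The nitrone `[O-:3][N+:2]1=[CH:9]CCC1` is a ring of five atoms: N2, C9 and three methylene carbons. N2 carries the formal positive charge and the oxygen O3, which holds the formal negative charge; C9 bears one hydrogen. The imine `[CH2:5]=[N:7]CC#N` is an open chain: its methylene end C5 is joined to N7, and N7 bears a cyanomethyl group, a methylene carbon with a cyano group on it. The product `N#CC[N:7]1[CH2:5][C@@H:9]2CCC[N:2]2[O:3]1` has a new five-membered ring of N2, O3, N7, C5 and C9, and this ring shares the C9-N2 bond with the ring of the nitrone. Its formal charges are gone, O3 bridges the two nitrogens, and C9 is drawn as a stereocentre. Counted from the separated molecules: electronic energies, gas phase, geometries from B3LYP-D3(BJ)/def2-SVP throughout. 10.3 kcal/mol at B3LYP-D3(BJ)/def2-SVP, 16.6 kcal/mol at B3LYP-D3(BJ)/def2-TZVP: this step's barrier moves by +6.3 kcal/mol between the two. In its class 65 steps are computed alike, median move +5.2 kcal/mol; eight of ten moves range from +4.1 kcal/mol to +6.7 kcal/mol: this step lies inside that span. With the median of the class added, the barrier at B3LYP-D3(BJ)/def2-SVP met the one at B3LYP-D3(BJ)/def2-TZVP within 1.5 kcal/mol in eight of ten or more of the counted steps; the same sum and allowance serve for a next step computed alike. If nothing is added, this step's barrier at B3LYP-D3(BJ)/def2-SVP is 6.3 kcal/mol off the one at B3LYP-D3(BJ)/def2-TZVP; adding the median gives 15.5 kcal/mol and leaves 1.1 kcal/mol: within the allowance. This step is not among the 65 steps counted.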